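What do the chair and boat paths of this rearrangement share, where do they part, and how high is each barrier?

Good question, and the drawing will take us a fair way before any energy comes in. Take the starting ether, `CC/[CH:8]=[CH:6]\[O:2][CH2:1][CH:3]=[CH2:7]`, and read it atom by atom. C8 carries the ethyl group and one hydrogen, and it is double-bonded to C6. C6 carries one hydrogen and the oxygen O2. From O2 the chain runs to the methylene carbon C1, then to C3, which holds one hydrogen, and it finishes at the methylene end C7. The ethyl group is the one substituent on any of these six atoms.

Now look at the change itself: `CC/[CH:8]=[CH:6]\[O:2][CH2:1][CH:3]=[CH2:7]>>CC[C@@H:8]([CH2:7][CH:3]=[CH2:1])[CH:6]=[O:2]`. C8-C7 forms, joining the carbon with the ethyl group to the methylene end. O2-C1 breaks. C6-O2 rises to a double bond and C1-C3 rises to a double bond, while C8-C6 drops to a single bond and C3-C7 drops to a single bond. The result is the aldehyde `[CH2:1]=[CH:3][CH2:7][C@@H:8]([CH:6]=[O:2])CC`, with C8 as its stereocentre and the ethyl group still on it.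

So where is the fork? The list of bonds does not mark it: both paths make and break the same ones and end in the same product. In both, the reacting atoms C8, C6, O2, C1, C3 and C7 form a ring of six atoms at the transition state. The paths go by the shape of that ring: one is the boat, the other the chair.

Try reasoning from the drawing alone, as one blind forecaster did. The forecaster pictured the two three-atom halves staggered in the chair. The forecaster pictured the same halves eclipsed in the boat. It thought that this eclipsing would weaken the overlap along the developing C8-C7 bond. It reasoned that the ethyl group on C8 would add to the cost of the boat. The forecaster argued that no ring constraint would push toward the boat. The forecaster expected that the chair path would have the lower barrier, and it guessed a definite size for the gap between the two.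

For the energies, the level is ωB97M-V/def2-TZVP//B3LYP-D3(BJ)/def2-SVP in the gas phase and the energies are given in electronic energy, unless something else is named; a barrier is counted from the reactant at its lowest located minimum. On the order of the two barriers, the blind forecast that the chair path would have the lower barrier holds: the barrier in electronic energy above the reactant at its lowest located minimum at ωB97M-V/def2-TZVP//B3LYP-D3(BJ)/def2-SVP in the gas phase on the boat path, 36.3 kcal/mol, is higher than that on the chair path, 31.0 kcal/mol. The blind forecast of 6.0 kcal/mol for the gap by which the chair path would lie below the other, both barriers taken in electronic energy above the reactant at its lowest located minimum at ωB97M-V/def2-TZVP//B3LYP-D3(BJ)/def2-SVP in the gas phase, came out 0.7 kcal/mol too large, which counts as a hit. The chair path is favoured over the boat path, of the paths computed: the barrier in electronic energy above the reactant at its lowest located minimum at ωB97M-V/def2-TZVP//B3LYP-D3(BJ)/def2-SVP in the gas phase of the chair path lies 5.3 kcal/mol below that of the boat path. For the same two transition states, the barrier in electronic energy above the reactant at its lowest located minimum at B3LYP-D3(BJ)/def2-SVP in the gas phase on the boat path, 30.1 kcal/mol, is higher than that on the chair path, 25.9 kcal/mol. The two paths end in one product, and the reaction energy in electronic energy between the separate, relaxed molecules of the two sides at ωB97M-V/def2-TZVP//B3LYP-D3(BJ)/def2-SVP in the gas phase on the boat path, -19.0 kcal/mol, and that on the chair path, -19.0 kcal/mol, are about the same.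

Now let us walk to the transition states themselves. The two bonds to watch are C8-C7, the one that forms, and O2-C1, the one that breaks. The optimised structures have lengths of 2.49 Å for C8-C7 and 2.02 Å for O2-C1 at the boat transition state, and lengths of 2.39 Å for C8-C7 and 1.93 Å for O2-C1 at the chair transition state. To follow these bonds beyond their lengths, note that the bond orders are of Wiberg's kind, in the IAO basis, at B3LYP-D3(BJ)/def2-SVP. C8-C7 stands at 27% of its change in bond order at the boat transition state, and O2-C1 stands at 62% of its change in bond order. At the boat transition state, O2-C1 is further along than C8-C7. On the chair path, C8-C7 stands at 30% of its change in bond order at the chair transition state, and O2-C1 stands at 54% of its change in bond order. O2-C1 is further along than C8-C7 at the chair transition state. As for the place of the saddle point along each path, the transition state is central in both paths.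

Next, set the two paths side by side, one bond at a time. For the bond that forms, C8-C7 at the boat transition state, 2.49 Å, is longer than that bond at the chair transition state, 2.39 Å, and the share of its change in bond order that C8-C7 has made at the boat transition state, 27%, and that at the chair transition state, 30%, are about the same. For the bond that breaks, O2-C1 at the boat transition state, 2.02 Å, is longer than that bond at the chair transition state, 1.93 Å, and the share of its change in bond order that O2-C1 has made at the boat transition state, 62%, is larger than that at the chair transition state, 54%.

And the C8-C7 distance at the transition state: does it go along with the barrier?

In this pair the lower barrier in electronic energy above the reactant at its lowest located minimum at ωB97M-V/def2-TZVP//B3LYP-D3(BJ)/def2-SVP in the gas phase goes with the shorter C8-C7 distance at the transition state.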